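Reading off `COB(OC)[C@@H]1C[C@:7]2(C)[N:5]=[CH:4][C@H:1]1[N:9]=[N:6]2>>COB(OC)[C@@H]1C[C:7](C)=[N:5][CH:4]=[CH:1]1.[N:9]#[N:6]`, groups first: C7 carries a methyl group and has no hydrogen, C1 carries one hydrogen, and the carbon next to C1 carries a boron with two methoxy groups on it. A methylene stands next to C7, and C4 carries one hydrogen. The step drawn here, read from left to right, is a retro-Diels-Alder loss of dinitrogen from the bicyclic adduct of an azine and an alkene. The left side is that one adduct, a bicycle with C7 and C1 as its bridgeheads. Three two-atom bridges join them: N5 double-bonded to C4, N6 double-bonded to N9, and the methylene bonded to the boron-bearing carbon. N5 and N6 are both bonded to C7; C4 and N9 are both bonded to C1. The right side has two molecules. One is dinitrogen. The other is a six-membered ring of five carbons and one nitrogen, with the methyl group and the boron group as its substituents. C7-N6 breaks, and N9-C1 breaks. No bond on the right joins two atoms that were unbonded on the left. N6-N9, a double bond on the left, is the triple bond of dinitrogen on the right. Within the ring, C7-N5 rises to a double bond, C4-N5 drops to a single bond, and C1-C4 rises to a double bond. The two levels differ in how the energy is computed, not in the structures: the geometries are those of B3LYP-D3(BJ)/def2-SVP; all energies are electronic energies in the gas phase; by reaction energy is meant the difference between the separate, relaxed molecules of the two sides. This step's reaction energy is -31.7 kcal/mol at B3LYP-D3(BJ)/def2-SVP and -37.1 kcal/mol at B3LYP-D3(BJ)/def2-TZVP; that is a shift of -5.4 kcal/mol. In this class, with 538 steps counted, the shift has a median of -5.9 kcal/mol, eight of ten from -6.4 kcal/mol to -5.3 kcal/mol; among those counted, this step lies inside that span. For a further step in this class, take 5.9 kcal/mol off the value at B3LYP-D3(BJ)/def2-SVP, and the result estimates that step's reaction energy at B3LYP-D3(BJ)/def2-TZVP, usually to within 0.6 kcal/mol, as far as that span reaches from the median; what the margin covers is the shift's spread among the counted steps, not the error of either level. Applied to this step, the rule turns -31.7 kcal/mol into -37.6 kcal/mol (less 5.9 kcal/mol); at B3LYP-D3(BJ)/def2-TZVP the calculation gives -37.1 kcal/mol, 0.5 kcal/mol away, inside the margin.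

How often such an estimate holds was counted on some computed cases of the class; for further cases it may hold less often.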